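Which bonds have to be made and broken in `C=[C:1]([N:6]=O)/[C:5](C)=[N:2]/O>>C=[C:1]=[C:5](C)[N:2](O)[N:6]=O`, and what does each reacting atom carry on either side of the arrow?

N2-N6 has to be made and C1-N6 has to be broken. The steps of one class all share one pattern of changing bonds between the same elements; in this step a nitrogen-nitrogen bond forms, a carbon-nitrogen bond breaks, a carbon-carbon single bond becomes a double bond and a carbon-nitrogen double bond becomes a single bond; the members are steps that start from one molecule, taken from a public data set and computed anew. In the steps of one class the same bonds change and the same ones share an atom; the members have at most 9 non-hydrogen atoms.

Let us take the reactant from one end to the other. It is an open chain that runs from a methylene end through C1 and C5 to N2. C1 holds the methylene carbon by a double bond, and it has single bonds to C5 and to N6. N6 is the nitrogen of a nitroso group, with a double bond to its oxygen. C5 bears a methyl group and has the double bond to N2. N2 bears a hydroxyl group, and this end of the chain is an oxime. The structures as drawn carry no formal charge on any atom.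

N2 stands two bonds away from C1, through C5, and N6 exchanges C1 for N2 as its partner. At the saddle point the reacting atoms C1, C5, N2 and N6 form a ring of four atoms. C5-C1 rises to a double bond and C5-N2 drops to a single bond. What is new in the product is an allene unit: C1 bears double bonds to the methylene carbon and to C5, and N2 bears three single bonds, to C5, to its hydroxyl oxygen and to N6.

Both barriers count from the minimum at the reactant end of the path, at B3LYP-D3(BJ)/def2-SVP, with geometries and harmonic frequencies of that level, as an ideal gas at 298.15 K and 1 atm; in this class one molecule passes through the saddle point. Three terms lead from the electronic barrier to the free energy of activation: zero-point energy, thermal enthalpy, and minus the temperature times the entropy, each as a change. This step's barrier: 45.4 kcal/mol in electronic energy, 43.4 kcal/mol in free energy; the correction is -2.0 kcal/mol. The class is counted over 56 steps: their median correction is -1.5 kcal/mol, and four in five of them fall between -2.5 kcal/mol and -0.6 kcal/mol; the step told here lies inside that range. On a further step of the class take 1.5 kcal/mol off the electronic barrier and keep a margin of 1.0 kcal/mol: that held in at least four of five counted steps. Applied here the rule yields 43.9 kcal/mol, the calculation 43.4 kcal/mol; that leaves 0.5 kcal/mol, which is inside the margin.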